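The question is which bonds change in this step, and what its computed barriers say of the step and of a further one of its class. The step as drawn is `C1C[C@@H:1]([N:9]=[N+:5]=[N-:8])[C:2](C2CC2)=[CH:6]C1>>C1C[CH:1]=[C:2](C2CC2)[C@@H:6]([N:8]=[N+:5]=[N-:9])C1`. The azide group sits on C1 through N9, with N5 in the middle of the nitrogen chain and N8 at its end. C1 also carries one hydrogen and is joined to C2, which bears the cyclopropyl group. C2 is double-bonded to C6, which carries one hydrogen. Three methylene groups close the six-membered carbon ring.

As drawn, from left to right, this step is a [3,3]-sigmatropic shift of an allylic azide (Winstein rearrangement). The two sides of this step are mirror images of one molecule, which a drawing without stereo marks does not show: the step is degenerate.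

The six reacting atoms run in one chain: C6, C2, C1, N9, N5, N8. N8-C6 forms between the two ends of that chain, and N9-C1 breaks at its middle. C1-C2 rises to a double bond, and C2-C6 drops to a single bond. In the product, N8 is the nitrogen on C6, N9 stands at the end of the nitrogen chain, and C1 is a ring alkene carbon with one hydrogen. C1 is the stereocentre of the reactant, and C6 is the stereocentre of the product.

The barriers told here are electronic energies, all at B3LYP-D3(BJ)/def2-SVP; no structure was relaxed in a solvent model: each such model acts on the gas-phase geometries as they are; as its zero a barrier has the reactant at its lowest located minimum. This step's barrier stands at 23.9 kcal/mol in the gas phase and at 22.7 kcal/mol in a conductor-like polarizable continuum model of toluene: a change of -1.2 kcal/mol. Across the 140 steps counted in this class, the shifts centre on a median of -0.9 kcal/mol, with eight of ten inside -1.4 kcal/mol to -0.4 kcal/mol; this step, itself not counted, lies within that span; like most steps that carry a note of their own, this step was left out of the count. Where a further step of this class comes in, the class's rule gives that step's barrier in the conductor-like model of toluene as the one in the gas phase less 0.9 kcal/mol, in most cases within 0.5 kcal/mol, the span's greatest distance from the median; the margin is as wide as the shift scatters in the class and says nothing of a model's accuracy; the margin of this class is larger than half of its median shift (0.5 kcal/mol against 0.9 kcal/mol): in eight of ten counted steps the barrier shifts the same way, by -1.4 kcal/mol at one end and -0.4 kcal/mol at the other. This step's barrier by the rule is 23.9 kcal/mol less 0.9 kcal/mol, which is 23.0 kcal/mol, while the conductor-like model of toluene gives 22.7 kcal/mol; the gap, 0.3 kcal/mol, lies inside the margin; without the 0.9 kcal/mol of the rule the gap is 1.2 kcal/mol.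

How often such an estimate holds was counted on some computed cases of the class; for further cases it may hold less often.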